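`CC(N)C(N)[CH2:3][NH2:1]`

Student: What does the transition state look like when both hydrogens on C3 of `CC(N)C(N)[CH2:3][NH2:1]` leave as one molecule of hydrogen, and how high does it stand?

Tutor: Let us begin as a forecaster did who saw only the drawn structures. The forecaster thought at once of an elimination at a single carbon. It reasoned that the carbon left behind would be carbene-like and that the lone pair on N1 would steady it. The forecaster argued that two strong bonds to hydrogen would have to give way while the new bond between the hydrogens closed in a tight ring of three atoms. Such a step should therefore be costly. The forecaster reasoned that the nitrogen would take away some of that cost, since its support should already be felt at the saddle point. The forecaster still judged the step to be strongly uphill. A strongly uphill step should, it reasoned, have a late transition state that looks like the products. From that the forecaster inferred that C3-H3a would be clearly stretched though still short of rupture. It expected H3a-H3b to be close to the length of a free hydrogen molecule.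

Now read the structures for yourself. In `CC(N)C(N)[CH2:3][NH2:1]` the carbon C3 carries H3a, H3b and the amino nitrogen N1, and its fourth bond goes to the carbon that bears another amino group. In the products, `CC(N)C(N)[C-:3]=[NH2+:1]` and `[H][H]`, C3-H3a breaks, C3-H3b breaks and H3a-H3b forms. The three reacting atoms C3, H3a and H3b make up the ring at the saddle point.

What does the geometry say? The two bonds from carbon to hydrogen start out alike, with C3-H3a measuring 1.11 Å at the reactant end of the path and C3-H3b measuring 1.11 Å. At the saddle point the calculation finds 1.04 Å for H3a-H3b and 1.92 Å for C3-H3a and 1.23 Å for C3-H3b at the transition state. For the hydrogen molecule once it is free, the calculation gives H3a-H3b measuring 0.77 Å at the product end of the path.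

Lengths are one gauge, and bond orders are another. A word on terms: by bond order is meant the Wiberg bond order in the IAO basis, by charge the IAO charge. The two hydrogens part from carbon unequally, because the bond order of C3-H3a at the transition state, 0.45, is smaller than that of C3-H3b, 0.62. Between the hydrogens the calculation gives an H3a-H3b bond order of 0.33 at the transition state, and toward nitrogen it gives a C3-N1 bond order of 1.41. Over the whole ring, on average the three forming and breaking bonds stand at 41% of their change in bond order. As for the course of the path, the path has a single stage.

How high is the climb? A convention comes before the figure: unless something else is named, an energy here is an electronic energy at B3LYP-D3(BJ)/def2-SVP in the gas phase, and a barrier is counted from the minimum at the reactant end of the path. The calculation gives a barrier of 76.9 kcal/mol in electronic energy above the minimum at the reactant end of the path at B3LYP-D3(BJ)/def2-SVP in the gas phase. For the step as a whole it gives a reaction energy of 58.2 kcal/mol in electronic energy between the minima at the two ends of the path at B3LYP-D3(BJ)/def2-SVP in the gas phase.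

That leaves the forecast, item by item. On the barrier: the blind forecast of 85.0 kcal/mol for the barrier in electronic energy above the minimum at the reactant end of the path at B3LYP-D3(BJ)/def2-SVP in the gas phase came out 8.1 kcal/mol too high. On the position of the saddle point: the blind forecast that the transition state would be late does not hold: the saddle point is central. On the new bond: the blind forecast of 0.95 Å for H3a-H3b at the transition state came out 0.09 Å too short, which counts as a hit. On the breaking bond that was asked about: the forecast of 1.50 Å for C3-H3a came out 0.42 Å too short.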